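Start with me at the reactant end of the path, where you have two separate molecules. One is the aryl azide `[N-]=[N+]=Nc1cccc(Cl)c1`, the other is the alkene `C=C[Se]C`, and the molecule on the far side of the arrow is `C[Se][C@@H]1CN=NN1c1cccc(Cl)c1`. Here is the whole step with its labels: `Clc1cccc([N:7]=[N+:5]=[N-:1])c1.C[Se][CH:8]=[CH2:2]>>C[Se][C@H:8]1[N:7](c2cccc(Cl)c2)[N:5]=[N:1][CH2:2]1`.

The step drawn here, read from left to right, is a 1,3-dipolar cycloaddition of an azide to an alkene.

Now take the drawing atom by atom. The azide is a chain of three nitrogens: N7 is bonded to the aromatic ring, which also carries a chlorine; N5 stands in the middle with a formal positive charge; N1 is the terminal nitrogen, with a formal negative charge. In the alkene, C8 carries the methylselenyl group and C2 is the methylene end. Compare the two sides of the arrow and you find N7 bonded to C8 and N1 bonded to C2, so two bonds form, N7-C8 and N1-C2. They close a ring of five atoms: N7, N5, N1, C2 and C8. The aryl group stays on N7, and the methylselenyl group stays on C8. C8-C2 drops to a single bond, and so does N7-N5. The rest we will ask as we go along the path.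

You need two conventions for that walk. Unless something else is named, an energy here is an electronic energy at B3LYP-D3(BJ)/def2-SVP in the gas phase and a barrier is counted from the complex of the two partners. By bond order is meant the Wiberg bond order in the IAO basis.

Keep your eyes on the pairs N7 with C8 and N1 with C2. 4% into the stretch of the path in which the bonds change, the electronic energy at B3LYP-D3(BJ)/def2-SVP in the gas phase stands at 11.3 kcal/mol above the complex of the two partners; N7-C8 is 2.59 Å long (bond order 0.05), N1-C2 is 2.51 Å long (0.07).

Do the two new bonds change together, or one after the other? Along the path N7-C8 lags behind N1-C2. Bond by bond, N1-C2 has made half of its change by 45% of the stretch of the path in which the bonds change, and N7-C8 has made half of its change by 62% of that stretch. The path has a single stage.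

Where does the transition state lie? 40% of the stretch of the path in which the bonds change lies before the transition state. And how far have the two forming bonds come there? The two forming bonds have made 34% of their change in bond order at the transition state, on average: by that measure (under 40% early, over 60% late) it is early; where it lies on the way, in per cent of the stretch, is another measure. Which of the two has come further? N1-C2 is further along than N7-C8 at the transition state.

Now look at N7-C8 and N1-C2 at this spot. 40% into the stretch of the path in which the bonds change, the electronic energy at B3LYP-D3(BJ)/def2-SVP in the gas phase stands at 20.0 kcal/mol above the complex of the two partners; N7-C8 is 2.27 Å long (bond order 0.26), N1-C2 is 2.05 Å long (0.42). The climb comes out as a barrier of 20.0 kcal/mol above the complex of the two partners, in electronic energy at B3LYP-D3(BJ)/def2-SVP in the gas phase. Right beside it stands a barrier of 25.0 kcal/mol above the complex of the two partners, in electronic energy at ωB97M-V/def2-TZVP//B3LYP-D3(BJ)/def2-SVP in the gas phase.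

The path goes on beyond the point at 40% of the stretch of the path in which the bonds change: the energy there is still 42.6 kcal/mol above the minimum at the product end of the path. The calculation gives a -22.6 kcal/mol reaction energy between the minima at the two ends of the path, in electronic energy at B3LYP-D3(BJ)/def2-SVP in the gas phase.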